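In `CO[C:9]1=[C:2]([N+](=O)[O-])[CH2:8][N:3]=[N:5][CH2:4]1>>CO[C:9]([C:2]([N+](=O)[O-])=[CH2:8])=[CH2:4].[N:3]#[N:5]`, two bonds have to break, C8-N3 and C4-N5, and no pair of atoms that is unbonded on the left is bonded on the right. The step drawn here, read from left to right, is a retro-Diels-Alder loss of dinitrogen from a 3,6-dihydropyridazine to a diene. The reactant `CO[C:9]1=[C:2]([N+](=O)[O-])[CH2:8][N:3]=[N:5][CH2:4]1` is a six-membered ring of four carbon atoms and two nitrogen atoms, and the path round it runs C9, C2, C8, N3, N5, C4 and back to C9. The ring holds two double bonds as drawn: C2-C9 between two carbon atoms and N3-N5 between the two nitrogen atoms. C8 and C4 are methylene carbons, each bearing two hydrogens. C8 is bound to N3 and C2, and C4 is bound to N5 and C9. C2 carries a nitro group, drawn with a formal positive charge on its nitrogen and a formal negative charge on one of its oxygens. C9 carries a methoxy group through the oxygen atom. N3 and N5 bear no substituent. Every ring atom stands in at least one bond that changes, whereas the nitro and methoxy groups are drawn the same on both sides. Breaking C8-N3 and C4-N5 opens the ring, and four further bonds then change their order. C8-C2 rises to a double bond, C9-C4 rises to a double bond, C2-C9 drops to a single bond and N3-N5 rises to a triple bond. The products are dinitrogen, `N#N`, and the open-chain diene `[CH2:4]=[C:9](OC)[C:2](=[CH2:8])[N+](=O)[O-]`, in which C8 and C4 are methylene ends, doubly bound to C2 and C9 respectively. In this class one molecule passes through the saddle point; level, geometries and harmonic frequencies: B3LYP-D3(BJ)/def2-SVP, gas phase; both barriers count from the reactant at its lowest located minimum. Zero-point energy is what a molecule's vibrations keep at absolute zero; a barrier takes in its change from starting point to saddle point. In electronic energy 9.4 kcal/mol, with zero-point energy 7.6 kcal/mol: this reaction's correction comes to -1.8 kcal/mol. Four in five of 337 counted reactions of the class show a correction from -2.0 kcal/mol to -1.6 kcal/mol, median -1.8 kcal/mol. Among these reactions a correction of -1.8 kcal/mol brought the electronic barrier to the one with zero-point energy, within a margin of 0.2 kcal/mol, in at least four cases in five. Here: 9.4 kcal/mol less 1.8 kcal/mol leaves 7.6 kcal/mol, against 7.6 kcal/mol computed: 0.0 kcal/mol apart, inside the margin.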